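Start with the drawing of `O=[C:1]1[CH2:2][CH2:5][N:8]1c1ccc(C(F)(F)F)cc1`. The four-membered ring holds C1, C2, C5 and N8. C1 carries the carbonyl oxygen and is bonded to N8 and C2. N8 also carries a benzene ring, and that ring has a trifluoromethyl group at the position opposite N8. C2 and C5 are plain methylene groups, bonded to each other, and C5 closes the ring at N8. In the products the oxygen is still on C1 and the benzene ring is still on N8.

As drawn, from left to right, this step is a [2+2] cycloreversion of a beta-lactam to an alkene and an isocyanate.

Two bonds break, C2-C1 and C5-N8. C2-C5 rises to a double bond, which gives the alkene `C=C`. N8-C1 rises to a double bond, which gives the isocyanate `O=C=Nc1ccc(C(F)(F)F)cc1`.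

The saddle point and the minima on both sides were optimised at B3LYP-D3(BJ)/def2-SVP. The energies at B3LYP/6-31G(d) and PBE0-D3(BJ)/def2-TZVP are single points on those geometries. A synthetic chemist reading this has three questions. How high is the barrier for this step? How far does that number differ from level to level? And how much energy lies between the ring and the two separate molecules?

For the numbers that come next, barriers are counted from the reactant at its lowest located minimum; unless something else is named they are given in electronic energy, in the gas phase, at B3LYP-D3(BJ)/def2-SVP.

The first stop is the level whose name opens with the same functional as the geometry's own. As computed, going from B3LYP-D3(BJ)/def2-SVP to B3LYP/6-31G(d)//B3LYP-D3(BJ)/def2-SVP, in electronic energy in the gas phase, lowers the barrier, counted from the reactant at its lowest located minimum, by 2.4 kcal/mol (this shift includes the effect of dropping the dispersion correction). The second stop is the level with a different functional in its name. In the calculation, going from B3LYP-D3(BJ)/def2-SVP to PBE0-D3(BJ)/def2-TZVP//B3LYP-D3(BJ)/def2-SVP, in electronic energy in the gas phase, raises the barrier, counted from the reactant at its lowest located minimum, by 2.1 kcal/mol.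

Now the barrier itself, starting from the geometry's own level and keeping the same order: with the saddle point and the minima on both sides kept as optimised at B3LYP-D3(BJ)/def2-SVP, the barrier in electronic energy above the reactant at its lowest located minimum in the gas phase comes to 58.2 kcal/mol at B3LYP-D3(BJ)/def2-SVP, 55.8 kcal/mol at B3LYP/6-31G(d) and 60.3 kcal/mol at PBE0-D3(BJ)/def2-TZVP.

That leaves the far end of the step, the isocyanate and the alkene apart from each other. In the same order of levels, the calculation gives a 21.7 kcal/mol reaction energy in electronic energy between the separate, relaxed molecules of the two sides at B3LYP-D3(BJ)/def2-SVP in the gas phase. Next comes a 17.7 kcal/mol reaction energy in electronic energy between the separate, relaxed molecules of the two sides at B3LYP/6-31G(d)//B3LYP-D3(BJ)/def2-SVP in the gas phase. The third figure is a 25.4 kcal/mol reaction energy in electronic energy between the separate, relaxed molecules of the two sides at PBE0-D3(BJ)/def2-TZVP//B3LYP-D3(BJ)/def2-SVP in the gas phase.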